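Exam question: for the step `Fc1ccc(-c2nc3n(cc[cH:8][c:7]3N3CCCC3)c2-c2ccnc(NC3CCCC3)n2)cc1.[CH3:9]>>Fc1ccc(-c2nc3n(c2-c2ccnc(NC4CCCC4)n2)C=C[C@H:8]([CH3:9])[C:7]3N2CCCC2)cc1`, which bonds change, how long are they at the saddle point, how high is the barrier and where does the step end?

Answer. C8, the carbon that takes the methyl group, carries one hydrogen and belongs to the six-membered ring of the fused bicycle. Its neighbour C7 carries the pyrrolidine ring through that ring's nitrogen, and C7 is also bonded to the ring-fusion carbon. On the other side of C8 stand two ring carbons, each with one hydrogen, and then the bridgehead nitrogen. The fluorophenyl group and the cyclopentylamino-substituted pyrimidine both stand on the five-membered ring, on neither C7 nor C8.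

The drawing shows an addition of a small carbon radical to a ring carbon of a six-membered aromatic ring.

As drawn, one bond forms, C8-C9, and none breaks. C7-C8 drops to a single bond. In the product C8 carries both a hydrogen and the methyl group, and C7 is the radical centre, bearing the pyrrolidine nitrogen.

How far apart are C8 and C9 at the transition state, and how long is C7-C8 there? The computed structure has C8-C9 measuring 2.29 Å in the transition state, beside C7-C8 of length 1.40 Å in the transition state. For comparison, the ring bond shows C7-C8 at 1.38 Å at the path's start and a C7-C8 distance of 1.51 Å at the path's end. For C8-C9 the counterpart is a C8-C9 distance of 1.54 Å at the product end.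

What is the barrier, and where does the step end? On energies, gas-phase electronic energy is meant, measured from the separate molecules. Behind geometries and energies stands a neural network potential, OrbMol v2. The addition has a barrier that comes to 6.4 kcal/mol. The step closes with a reaction energy of -25.0 kcal/mol between the separate, relaxed molecules of the two sides. The path was traced from a single starting conformer. The potential aims to copy ωB97M-V in def2-TZVPD. The energy of the separated reactants was raised by four tenths of a kcal/mol, to agree with DFT on similar steps.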